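Notes on one step, for later. The forecaster had the structures, the bonds that change, the level and the medium; it had no number from the calculation, so no energy, no distance and no orbital. Here is what it looked at: `C[C:8](C)=[S+:7][O-:9].CC[C:1]#[CH:3]>>CC[C:1]1=[CH:3][O:9][S:7][C:8]1(C)C`. The step drawn here, read from left to right, is a 1,3-dipolar cycloaddition of a sulfine (a thiocarbonyl oxide) to an alkyne. Partner A is `C[C:8](C)=[S+:7][O-:9]`, which bears S7, C8 and O9, and partner B is `[CH:3]#[C:1]CC`, which bears C1 and C3.

Reading the drawing: C8 carries two methyl groups and a double bond to S7, and S7 carries O9, with a formal plus on sulfur and a formal minus on oxygen. In partner B, C1 bears the ethyl group and C3 is the terminal carbon with its hydrogen. C8-C1 and O9-C3 form, so a five-membered ring closes through C1, C3, O9, S7 and C8. In that ring C8-S7 drops to a single bond, and the triple bond between C1 and C3 is a double bond.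

The forecaster judged partner B an unactivated alkyne and partner A a reluctant partner. It reasoned that C8-C1 would join the two atoms carrying the most substituents. The forecaster reasoned toward a number for the barrier from these points alone. For the lengths, the forecaster expected the methyl groups on C8 and the ethyl group on C1 to keep C8-C1 long. It expected O9 to approach the terminal methine C3 more closely. On the look of the transition state, the forecaster pictured an alkyne only partly bent and a sulfine only partly pyramidalized. It concluded that the transition state would be central.

Now the calculation. The optimised saddle point has a single imaginary frequency of 460i cm-1, and the path has a single stage. C8-C1 makes up 52% of the stretching of the two forming bonds in the imaginary mode, and O9-C3 makes up 48% of the stretching of the two forming bonds in the imaginary mode.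

Energies next. What follows is electronic energy at ωB97M-V/def2-TZVP on geometries from B3LYP-D3(BJ)/def2-SVP in the gas phase wherever nothing else is named, with each barrier counted from the complex of the two partners. How high is the climb? The calculation gives a barrier of 30.3 kcal/mol in electronic energy above the complex of the two partners at ωB97M-V/def2-TZVP//B3LYP-D3(BJ)/def2-SVP in the gas phase. The blind forecast of 24.0 kcal/mol for the barrier in electronic energy above the complex of the two partners at ωB97M-V/def2-TZVP//B3LYP-D3(BJ)/def2-SVP in the gas phase came out 6.3 kcal/mol too low. The whole step carries a reaction energy of -41.2 kcal/mol in electronic energy between the minima at the two ends of the path at ωB97M-V/def2-TZVP//B3LYP-D3(BJ)/def2-SVP in the gas phase.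

Back to the saddle point, and to the carbon end of the new ring. There the optimised structure has C8-C1 at 2.29 Å at the transition state. The forecast of 2.40 Å for C8-C1 came out 0.11 Å too long, which counts as a hit. In the finished ring the same bond comes to C8-C1 at 1.53 Å at the product end of the path. Now the oxygen side, where the calculation shows O9-C3 at 2.08 Å at the transition state. The forecast of 2.05 Å for O9-C3 came out 0.03 Å too short, which counts as a hit. That bond comes to O9-C3 at 1.36 Å at the product end of the path in the finished ring.

Bond orders are Wiberg bond orders in the IAO basis and charges are IAO charges, at B3LYP-D3(BJ)/def2-SVP. How much charge has crossed between the two molecules at the saddle point? Partner B has given up 0.03 e of charge at the transition state, and partner A has taken up 0.03 e of charge at the transition state. For the orbitals, the gap from the HOMO of partner B to the LUMO of partner A at B3LYP-D3(BJ)/def2-SVP, 5.5 eV, is smaller than the gap from the HOMO of partner A to the LUMO of partner B at B3LYP-D3(BJ)/def2-SVP, 7.4 eV. On O9 the path goes from a charge of -0.80 e on O9 at the reactant end of the path to a charge of -0.69 e on O9 at the transition state. On C3 the same walk runs from a charge of -0.25 e on C3 at the reactant end of the path to a charge of -0.14 e on C3 at the transition state.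

Among the bonds already present in the partners, the saddle point has a C8-S7 bond order of 1.30, a C1-C3 bond order of 2.46 and an S7-O9 bond order of 1.13. For the bonds being made, the bond order of C8-C1 at the transition state, 0.32, and that of O9-C3, 0.34, are about the same. How far along is that, measured against the whole change? C8-C1 stands at 32% of its change in bond order at the transition state, and O9-C3 stands at 30% of its change in bond order. The two forming bonds have made 31% of their change in bond order on average. C8-C1 and O9-C3 are about equally far along at the transition state, with a synchronicity of 0.96 at the transition state. As to where the transition state sits on the path, the blind forecast that the transition state would be central does not hold: the transition state is early.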